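Which bonds have to be made and broken in this step, and how far does its barrier depend on the kind of calculation?

Let us read it from the drawing: `Cl[C:2]#[N+:1][O-:5].O=C1C=CC(=O)[CH:6]=[C:4]1Br>>O=C1C=CC(=O)[C@@H:6]2[C:2](Cl)=[N:1][O:5][C@:4]12Br`. The step drawn here, read from left to right, is a 1,3-dipolar cycloaddition of a nitrile oxide to an alkene.

Two bonds have to be made, C2-C6 and O5-C4, and nothing is broken outright as drawn. C2-N1 goes from a triple bond to a double bond, and C6-C4 drops to a single bond.

Now take the two molecules in turn. The nitrile oxide is a short chain of four heavy atoms: a chlorine on C2, C2 triple-bonded to N1, and N1 bonded to O5. N1 carries the formal positive charge and O5 the formal negative one. The two atoms that gain a new partner are the ends of the chain's carbon, nitrogen and oxygen stretch, C2 and O5, with N1 between them.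

The other molecule is a six-membered ring with two carbonyl groups opposite one another and two ring double bonds between them. One of these is C6-C4: C4 bears the bromine, C6 bears a hydrogen, and each is bonded to one carbonyl carbon. The other double bond joins two unlabelled carbons, each with a hydrogen, and it stands unchanged in the product, as do both carbonyl groups.

C2 joins C6, the carbon with the hydrogen, and O5 joins C4, the carbon with the bromine. At the saddle point the reacting atoms form a ring of five atoms.

What is new in the product is a five-membered ring, fused to the six-membered ring along C6-C4 and completed by C2, N1 and O5. C4 now bears the bromine and O5, C6 keeps its hydrogen, and C2 keeps its chlorine and has a double bond to N1.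

Geometries from B3LYP-D3(BJ)/def2-SVP; on them electronic energies in the gas phase, barriers from the complex of the two partners. The two molecules first bind to a complex that lies 1.2 kcal/mol below them at B3LYP/def2-SVP; from the separated molecules the saddle point stands at 10.3 kcal/mol: the barriers here count from the complex, where the climb starts. Keep basis-set superposition in mind: with a double-zeta basis, partners that sit close use each other's basis functions, so the complex and the saddle point both come out a few kcal/mol too low relative to the separated molecules. From B3LYP/def2-SVP to B3LYP-D3(BJ)/def2-SVP this step's barrier goes from 11.5 kcal/mol to 9.4 kcal/mol: by -2.1 kcal/mol. Its class, 1,474 steps computed alike, has a median of -2.3 kcal/mol for that change, with eight of ten from -3.4 kcal/mol to -1.2 kcal/mol: this step lies inside that span. For a next step of this class computed alike: add the class's median to the barrier at B3LYP/def2-SVP and allow for 1.1 kcal/mol: in eight of ten or more of these steps the sum lay that near the barrier at B3LYP-D3(BJ)/def2-SVP. For this step too the sum came within the allowance: 9.2 kcal/mol, 0.2 kcal/mol from its barrier at B3LYP-D3(BJ)/def2-SVP; without the median added the miss is 2.1 kcal/mol; this step is itself among the 1,474 steps counted.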